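Methyl groups sit on two of the reacting atoms in `C[C:8]#[N+:9][CH2-:7].C[C:3]#[C:4]c1ccoc1>>C[C:8]1=[N:9][CH2:7][C:3](C)=[C:4]1c1ccoc1`: on C8 of the nitrile ylide and on C3 of the alkyne. C4, the other alkyne carbon, bears a furan ring, attached through a ring carbon with no bond to the ring oxygen, and C7 of the ylide is a methylene end. As drawn, from left to right, this step is a 1,3-dipolar cycloaddition of a nitrile ylide to an alkyne. In the ylide, C8 is triple-bonded to N9, which carries the formal positive charge, and N9 is singly bonded to C7, which carries the formal negative charge. C3 and C4 are joined by the triple bond of the alkyne. Two bonds form: C8-C4 joins the methyl-bearing carbon of the ylide to the furan-bearing carbon of the alkyne, and C7-C3 joins the methylene end to the methyl-bearing carbon of the alkyne. The product `CC1=NCC(C)=C1c1ccoc1` carries no formal charge and holds a new five-membered ring of four carbons and one nitrogen, with a carbon-nitrogen double bond in place of the ylide's triple bond and a carbon-carbon double bond in place of the alkyne's triple bond. Geometries from B3LYP-D3(BJ)/def2-SVP; on them electronic energies in the gas phase, barriers from the separated molecules. 10.9 kcal/mol at M06-2X/def2-TZVP, 10.4 kcal/mol at ωB97M-V/def2-TZVP: this step's barrier moves by -0.5 kcal/mol between the two. Among the 143 steps of its class computed alike the median move is -0.4 kcal/mol; between -0.7 kcal/mol and 0.0 kcal/mol lie eight of ten: this step lies inside that span. The class's median move is small, -0.4 kcal/mol, so it is the allowance that counts; for a next step of this class computed alike, add the class's median to its barrier at M06-2X/def2-TZVP and allow 0.4 kcal/mol either way for the barrier at ωB97M-V/def2-TZVP: eight of ten or more of the counted steps lay inside. With nothing added this step's barriers at M06-2X/def2-TZVP and at ωB97M-V/def2-TZVP lie 0.5 kcal/mol apart; once the median is added the distance is 0.1 kcal/mol (the sum: 10.5 kcal/mol): within the allowance. This step belongs to the 143 steps counted.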